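Exam question: for the step `O=[C:1]1[CH2:2][C:8](c2ccccc2F)=[C:9](C(F)(F)F)[CH2:7][O:6]1>>O=[C:1]=[O:6].Fc1ccccc1[C:8](=[CH2:2])[C:9](C(F)(F)F)=[CH2:7]`, which bonds change, in what sequence, and how high is the barrier?

In the reactant, C8 carries the fluorinated phenyl group and C9 carries the trifluoromethyl group, and a double bond joins these two atoms. C2 is a methylene between C8 and the carbonyl carbon C1, and C7 is a methylene between C9 and the ring oxygen O6. The molecule is a six-membered ring. C2-C1 and C7-O6 break, and C1 and O6 leave as carbon dioxide. C2-C8, C9-C7 and C1-O6 each rise to a double bond, and C8-C9 drops to a single bond.

The step drawn here, read from left to right, is a retro-hetero-Diels-Alder loss of carbon dioxide from a 3,6-dihydro-2-pyranone to a diene.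

From the structures one would expect a single pericyclic saddle and no intermediate, so the path should run in one stage. The forecaster reasoned that C7-O6 is the weaker of the two breaking bonds. The forecaster argued that negative charge on O6 would spread into the forming carbon dioxide, while the aryl group on C8 would take up the positive charge from C7. C7-O6 should therefore change before C2-C1. The transition state should be central, with both bonds clearly elongated. The forecaster reasoned that the help of the aryl group and the penalty of the trifluoromethyl group would roughly offset each other in the barrier.

Now to the calculation: what follows is electronic energy at B3LYP-D3(BJ)/def2-SVP in the gas phase wherever nothing else is named, with each barrier counted from the minimum at the reactant end of the path. Bond orders are Wiberg bond orders in the IAO basis and charges are IAO charges.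

The bonds to watch are C2-C1 and C7-O6: at 1% of the stretch of the path in which the bonds change the electronic energy at B3LYP-D3(BJ)/def2-SVP in the gas phase is 13.4 kcal/mol above the minimum at the reactant end of the path, with C2-C1 at 1.53 Å (bond order 0.94), C7-O6 at 1.56 Å (0.86).

Where does the transition state lie? The transition state lies at 52% of the stretch of the path in which the bonds change. Back at C2-C1 and C7-O6, at 52% of the stretch of the path in which the bonds change the electronic energy at B3LYP-D3(BJ)/def2-SVP in the gas phase is 40.3 kcal/mol above the minimum at the reactant end of the path, with C2-C1 at 1.77 Å (bond order 0.61), C7-O6 at 2.17 Å (0.28).

The calculation gives a 40.3 kcal/mol barrier in electronic energy above the minimum at the reactant end of the path at B3LYP-D3(BJ)/def2-SVP in the gas phase. Beside it stands a 45.8 kcal/mol barrier in electronic energy above the minimum at the reactant end of the path at ωB97M-V/def2-TZVP//B3LYP-D3(BJ)/def2-SVP in the gas phase. The blind forecast of 37.0 kcal/mol for the barrier in electronic energy above the minimum at the reactant end of the path at B3LYP-D3(BJ)/def2-SVP in the gas phase was 3.3 kcal/mol too low.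

Do C2-C1 and C7-O6 change together or one after the other? The blind forecast that C7-O6 would change before C2-C1 along the path holds: along the path C7-O6 changes before C2-C1. C7-O6 reaches half of its change at 40% of the stretch of the path in which the bonds change, and C2-C1 reaches half of its change at 60% of that stretch. At the transition state, C2-C1 is less advanced than C7-O6.

On the place of the saddle, the blind forecast that the transition state would be central holds: judged by how far the bond changes have come, the transition state is central. The forecast that the path would run in one stage holds: the path has a single stage.

At 52% of the stretch of the path in which the bonds change the path is not yet at its end: the energy there lies 41.8 kcal/mol above the minimum at the product end of the path. The step as a whole has a -1.5 kcal/mol reaction energy in electronic energy between the minima at the two ends of the path at B3LYP-D3(BJ)/def2-SVP in the gas phase.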